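The methyl member: `C[C:7]#[N+:8][S-:9].C/[CH:4]=[N:3]/C>>C[C:7]1=[N:8][S:9][C@@H:4](C)[N:3]1C`. The hydrogen member: `[CH:7]#[N+:8][S-:9].C/[CH:4]=[N:3]/C>>C[C@@H:4]1[S:9][N:8]=[CH:7][N:3]1C`. The pair shown is made of two reactions of a single class: each time, from left to right as drawn, a 1,3-dipolar cycloaddition of a nitrile sulfide to an imine.

The single change between the two reactions is the group on C7: a methyl group in the methyl member, a hydrogen atom in the hydrogen member. On the left-hand side of each stand two molecules, the nitrile sulfide and the imine; the nitrile sulfide is drawn with a positive formal charge on N8 and a negative one on S9. On the right-hand side stands one uncharged molecule with a five-membered ring. Its ring runs through C7, N8, S9, C4 and N3. C7-N3 and S9-C4 are new bonds, and no bond is gone entirely. C7-N8, a triple bond on the left, is a double bond on the right, and N3-C4, a double bond on the left, drops to a single bond. The changed group sits directly on C7 on both sides: on the left on the nitrile carbon, on the right on the ring carbon that links N8 and N3.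

The four reaction energies are computed at B3LYP-D3(BJ)/def2-SVP for the gas phase; which member has the lower, that is the more negative, reaction energy is said only for differences above 1.0 kcal/mol; for both members the reaction energy is taken between the separate, relaxed molecules of the two sides, right-hand side less left-hand side; neither kind of energy has structures of its own: structures and harmonic frequencies are those of B3LYP-D3(BJ)/def2-SVP; the conditions behind a free energy are an ideal gas at 1 atm for each molecule, and 298.15 K; where two molecules become one, the free motion of two is traded for vibration in one, and the entropy so lost puts the reaction energy in free energy above the electronic one. The reaction energies in electronic energy are -40.5 kcal/mol (the methyl member) and -44.4 kcal/mol (the hydrogen member); the two differ by 3.9 kcal/mol, with the hydrogen member the lower. In free energy, -24.2 kcal/mol is computed as the reaction energy of the methyl member, -28.3 kcal/mol as that of the hydrogen member; the two differ by 4.1 kcal/mol, with the hydrogen member the lower. Run the hydrogen member's reaction forwards and the methyl member's backwards, on paper: the energy of that exchange is the hydrogen member's reaction energy less the methyl member's. Between electronic energy and free energy the shifts in reaction energy are +16.3 kcal/mol for the methyl member, +16.1 kcal/mol for the hydrogen member; with its sign, the difference is -3.9 kcal/mol before and -4.1 kcal/mol after the change, 0.2 kcal/mol apart. In this class, where 71 pairs of 58 reactions are counted, this change of the kind of energy shifts a reaction energy by 17.4 kcal/mol and the difference within a pair by 0.6 kcal/mol, median sizes; in eight pairs out of ten the difference changes by at most 1.9 kcal/mol; a lower member is named in electronic energy in 54 pairs; in free energy that member stays lower in 49, gives way in none, and the call is too close in 5; the pairs counted for the class include this pair. If a further pair from the class is to be judged, no correction is applied: the difference in electronic energy is taken over in free energy, and eight times out of ten that misses by 1.9 kcal/mol or less; of the 54 ranked pairs the ranking survives in 49; for a single reaction energy the median shift is 17.4 kcal/mol: at least twice a difference's 0.6 kcal/mol; the counts compare one setting with the other and give no verdict on the harmonic treatment. Held against that rule, this pair's difference changes by 0.2 kcal/mol, within the rule's 1.9 kcal/mol; and the hydrogen member keeps the lower reaction energy from electronic energy to free energy.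

How often such an estimate holds was counted on some computed cases of the class; for further cases it may hold less often.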